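Bond inventory for `COC(=O)C[C:9]([C-:4](C#N)[N+:3](C)=[CH2:7])=[O:2]>>COC(=O)C[C:9]1=[C:4](C#N)[N:3](C)[CH2:7][O:2]1`: C7-O2 is the one new bond, and nothing is drawn as breaking. N3-C7 drops to a single bond. C9-O2 drops to a single bond. C4-C9 rises to a double bond. In the reactant C4 carries the formal minus charge and N3 the formal plus charge, and the cyano group stands on C4. C7 is the methylene end and O2 is the carbonyl oxygen on C9, so the oxygen reaches over to the carbon on nitrogen and a ring closes. The product `COC(=O)CC1=C(C#N)N(C)CO1` has a five-membered ring and no formal charges.

The step drawn here, read from left to right, is a ring closure of an acyl azomethine ylide to a 4-oxazoline.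

Two things to pin down for later. How high is the saddle point on the way to this ring? And how far does that one number move when the kind of energy, the level or the medium changes?

Convention for these notes: barriers are counted from the reactant at its lowest located minimum; unless something else is named they are given in electronic energy, in the gas phase, at ωB97M-V/def2-TZVP//B3LYP-D3(BJ)/def2-SVP. On that footing the calculation finds a barrier of 7.2 kcal/mol in electronic energy above the reactant at its lowest located minimum at ωB97M-V/def2-TZVP//B3LYP-D3(BJ)/def2-SVP in the gas phase.

Now the kinds of energy, one at a time. Zero-point energy is the vibrational energy a molecule keeps even in its lowest vibrational state. With that term included, the step has a barrier of 7.2 kcal/mol in electronic energy with zero-point energy above the reactant at its lowest located minimum at ωB97M-V/def2-TZVP//B3LYP-D3(BJ)/def2-SVP in the gas phase. Enthalpy comes next, with a barrier of 6.7 kcal/mol in enthalpy above the reactant at its lowest located minimum at ωB97M-V/def2-TZVP//B3LYP-D3(BJ)/def2-SVP in the gas phase. Free energy brings a barrier of 8.1 kcal/mol in free energy (harmonic, 1 atm) above the reactant at its lowest located minimum at ωB97M-V/def2-TZVP//B3LYP-D3(BJ)/def2-SVP in the gas phase. Treating the low modes after Grimme gives a barrier of 7.7 kcal/mol in free energy (low modes after Grimme, 1 atm) above the reactant at its lowest located minimum at ωB97M-V/def2-TZVP//B3LYP-D3(BJ)/def2-SVP in the gas phase. Changing the standard state leaves two entries to note: a barrier of 8.1 kcal/mol in free energy (harmonic, 1 M) above the reactant at its lowest located minimum at ωB97M-V/def2-TZVP//B3LYP-D3(BJ)/def2-SVP in the gas phase, and a barrier of 7.7 kcal/mol in free energy (low modes after Grimme, 1 M) above the reactant at its lowest located minimum at ωB97M-V/def2-TZVP//B3LYP-D3(BJ)/def2-SVP in the gas phase.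

Next, the same geometries at other levels, side by side. Overall, the barrier in electronic energy above the reactant at its lowest located minimum in the gas phase, always with the saddle point and the minima on both sides as optimised at B3LYP-D3(BJ)/def2-SVP, comes to 9.2 kcal/mol at B3LYP-D3(BJ)/def2-SVP, 7.7 kcal/mol at B3LYP/6-31G(d), 9.9 kcal/mol at M06-2X/6-311+G(d,p), 8.0 kcal/mol at ωB97X-D/def2-SVP and 7.2 kcal/mol at ωB97M-V/def2-TZVP. Going through them singly against the level of the geometry, in electronic energy in the gas phase, the change from B3LYP-D3(BJ)/def2-SVP to B3LYP/6-31G(d)//B3LYP-D3(BJ)/def2-SVP lowers the barrier, counted from the reactant at its lowest located minimum, by 1.5 kcal/mol. Next, in electronic energy in the gas phase, the change from B3LYP-D3(BJ)/def2-SVP to M06-2X/6-311+G(d,p)//B3LYP-D3(BJ)/def2-SVP moves the barrier, counted from the reactant at its lowest located minimum, by 0.7 kcal/mol, which counts as about the same. And in electronic energy in the gas phase, the change from B3LYP-D3(BJ)/def2-SVP to ωB97X-D/def2-SVP//B3LYP-D3(BJ)/def2-SVP lowers the barrier, counted from the reactant at its lowest located minimum, by 1.2 kcal/mol.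

Solvent enters at the end of the list, with two continuum models for each of two media. In one medium, going from the gas phase to a conductor-like polarizable continuum model of acetonitrile at B3LYP-D3(BJ)/def2-SVP, in electronic energy, raises the barrier, counted from the reactant at its lowest located minimum, by 1.8 kcal/mol, and going from the gas phase to the SMD (solvation model based on density) continuum model of acetonitrile at B3LYP-D3(BJ)/def2-SVP, in electronic energy, raises the barrier, counted from the reactant at its lowest located minimum, by 1.4 kcal/mol. In the other, going from the gas phase to a conductor-like polarizable continuum model of toluene at B3LYP-D3(BJ)/def2-SVP, in electronic energy, moves the barrier, counted from the reactant at its lowest located minimum, by 0.9 kcal/mol, which counts as about the same, and going from the gas phase to the SMD (solvation model based on density) continuum model of toluene at B3LYP-D3(BJ)/def2-SVP, in electronic energy, moves the barrier, counted from the reactant at its lowest located minimum, by 0.7 kcal/mol, which counts as about the same.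

Where does the step lead, once the ring is shut? The step has a reaction energy of -8.1 kcal/mol in electronic energy between the minima at the two ends of the path at ωB97M-V/def2-TZVP//B3LYP-D3(BJ)/def2-SVP in the gas phase. It also shows a reaction energy of -1.6 kcal/mol in electronic energy between the minima at the two ends of the path at B3LYP-D3(BJ)/def2-SVP in the gas phase.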